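`C(c1c(C(F)(F)F)cc(cc1OC)C(F)(F)F)(=O)[NH:1][C@:4]1([c:5]2ccccc2)[CH2:9][N:6]([CH2:3][CH2:7][CH2:8]1)[CH2:2]C`

The part that moves is the piperidine ring C3-C7-C8-C4-C9-N6 of this amide: `C(c1c(C(F)(F)F)cc(cc1OC)C(F)(F)F)(=O)[NH:1][C@:4]1([c:5]2ccccc2)[CH2:9][N:6]([CH2:3][CH2:7][CH2:8]1)[CH2:2]C`. The motion is a piperidine ring leaving its chair. Ring atom C4 carries the amide nitrogen N1 and the phenyl ring C5, while N6 carries an ethyl group through C2. The carbonyl group on N1 leads to a benzene ring bearing methoxy and trifluoromethyl groups. Behind the energies and geometries stands a neural network potential, OrbMol v2. The chair is the one in which N1 on C4 is axial, C5 on C4 is equatorial and C2 on N6 is equatorial. Whether this chair is the lower of the two was not computed.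

The forecaster began from the chair, judged it comfortable, and noted that N1 had only a hydrogen and a lone pair as axial partners. The hydrogen on N1 seemed able to reach the axial lone pair of N6 in a weak contact. For the climb, the forecaster took the plain piperidine ring as a model and added a little, as the quaternary C4 had to carry its large groups past the hydrogens on C8 and C9. The absence of a hydrogen on the lone-pair side of N6 and an ethyl group free to rotate aside were thought to keep that addition modest. For the end form, the forecaster reasoned that leaving the chair relieved the crowding around N1 and let the aryl amide settle, offsetting part of the twist strain. Loss of the contact at N6 pulled the other way, though a twist geometry might partly keep it. These effects were judged to cancel almost entirely, leaving the end form a little below the usual twist-boat value.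

From the chair the ring goes over to a boat-like form. The scale is gas-phase electronic energy, from the starting form. The ring makes a climb of 11.8 kcal/mol to the saddle point. One starting conformer underlies the barrier. On the barrier the forecaster offered 11.0 kcal/mol, which is 0.8 kcal/mol too low. The end lies 7.9 kcal/mol above the start. The guess of 5.0 kcal/mol for end minus start ended up 2.9 kcal/mol too low. The end form faces a barrier of 3.9 kcal/mol for the way back. The other chair lies beyond this step and was not calculated. At the transition state the ring's puckering amplitude comes to 0.60 Å; it is 0.59 Å in the chair and 0.76 Å in the boat-like form. In the chair the angle sum at N6 is about 335°, at the transition state 341°, in the boat-like form about 340°. The potential imitates ωB97M-V with def2-TZVPD.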